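`[H]/N=[C:9]1\[C-:6](N)[C@:7]2(C)N[N@+:8]12C`

One bond has to break, N8-C7, and as drawn nothing new has to form. Before trusting that short list, look at what it does to the skeleton. The reactant is `[H]/N=[C:9]1\[C-:6](N)[C@:7]2(C)N[N@+:8]12C`. In it N8 carries a formal positive charge and a methyl group, and it is bonded to C9, to C7 and to the ring nitrogen that bears a hydrogen. C7 carries a methyl group and is bonded to that same nitrogen, so N8, C7 and this nitrogen close a ring of three atoms. C6 carries the formal negative charge and an amino group, and it links C7 to C9. C9 holds the exocyclic imine. A second ring, of four atoms, runs through C9, C6, C7 and N8, and the two rings share N8-C7. When the shared bond breaks, one ring of five atoms is left, and the product `[H]/N=[c:9]1\[c:6](N)[c:7](C)[nH][n:8]1C` is drawn with no formal charges.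

What has to be known, then? How long is the breaking bond at each stage of the path, and what does the energy do there? Where on the path does the transition state lie? How high is the barrier? Does everything change in one go?

Two conventions come ahead of any number. For the bond, by bond order is meant the Wiberg bond order in the IAO basis. For the energies, what follows is electronic energy at B3LYP-D3(BJ)/def2-SVP in the gas phase wherever nothing else is named, with each barrier counted from the minimum at the reactant end of the path.

Start at the reactant end and look at the junction between the two rings. The calculation gives this: 2% into the stretch of the path in which the bonds change, the electronic energy at B3LYP-D3(BJ)/def2-SVP in the gas phase stands at 2.6 kcal/mol above the minimum at the reactant end of the path; N8-C7 is 1.50 Å long (bond order 0.82).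

Next, the top of the path has to be located. According to the calculation, the transition state comes at 45% of the stretch of the path in which the bonds change. On the scale of bond change, judged by how far the bond changes have come, the transition state is early. How stretched is the junction bond at that place? There, 45% into the stretch of the path in which the bonds change, the electronic energy at B3LYP-D3(BJ)/def2-SVP in the gas phase stands at 4.8 kcal/mol above the minimum at the reactant end of the path; N8-C7 is 1.66 Å long (bond order 0.60).

Now the height itself. The calculation puts the saddle point at a barrier of 4.8 kcal/mol in electronic energy above the minimum at the reactant end of the path at B3LYP-D3(BJ)/def2-SVP in the gas phase. A sceptic asks whether one method alone says so; on the same geometry a second calculation gives a barrier of 6.7 kcal/mol in electronic energy above the minimum at the reactant end of the path at ωB97M-V/def2-TZVP//B3LYP-D3(BJ)/def2-SVP in the gas phase.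

Where is the breaking bond midway in its own change? The calculation finds that N8-C7 reaches half of its change at 59% of the stretch of the path in which the bonds change.

Is there any pause along the way? The calculation finds that along the path the bonds change in one stage.

What remains is the product end, where the thing to inspect is once more the distance across the former junction and the energy that goes with it. In the calculation, 96% into the stretch of the path in which the bonds change, the electronic energy at B3LYP-D3(BJ)/def2-SVP in the gas phase stands at -8.4 kcal/mol above the minimum at the reactant end of the path; N8-C7 is 1.92 Å long (bond order 0.11).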